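`N[C:6](=O)/[C:8](O)=[CH:4]\[OH:2]`

Notes to self, from the drawing alone. C6 is the carbonyl carbon of a primary amide, bearing its amino group and its carbonyl oxygen; C8, next to it, bears a hydroxyl group; C4, at the end of the chain, bears one hydrogen and the hydroxyl oxygen O2. The step as drawn: `N[C:6](=O)/[C:8](O)=[CH:4]\[OH:2]>>N[C:6](=O)[OH:2].O[C:8]#[CH:4]`. A carbon-oxygen bond forms, a carbon-carbon bond breaks, a carbon-oxygen bond breaks and a carbon-carbon double bond becomes a triple bond: this step and the other members of its class, steps that start from one molecule, taken from a public data set and computed anew, share this pattern of bonds. The sorting looks at the changing bonds and at which of them share an atom, at nothing beyond in the molecule; the members hold up to 10 non-hydrogen atoms. The reactant `N[C:6](=O)/[C:8](O)=[CH:4]\[OH:2]` is a single molecule, a three-carbon chain with the amide carbon at one end and a double bond between C8 and C4, each carbon of that double bond holding an oxygen. C6 and O2 are drawn cis across C8-C4. O2 is the atom that changes partners: C4-O2 breaks and C6-O2 forms. In the same step C6-C8 breaks, and the chain parts into two molecules. C8-C4 rises to a triple bond. At the saddle point C6, C8, C4 and O2 form a ring of four atoms. New in the products: the amide carbon now bears the hydroxyl group of O2, giving carbamic acid `NC(=O)O`, and the triple bond of ethynol `[CH:4]#[C:8]O` joins C8, with its hydroxyl group, to C4, with its hydrogen. Both barriers count from the minimum at the reactant end of the path, at B3LYP-D3(BJ)/def2-SVP in the gas phase, with geometries and harmonic frequencies of that level; in this class one molecule passes through the saddle point. Vibrations keep half a quantum each even at absolute zero: the zero-point energy; its change on the way to the saddle point goes into the barrier. For this step the calculation gives 95.2 kcal/mol in electronic energy and 91.3 kcal/mol with zero-point energy: its correction is -3.9 kcal/mol. In the 78 steps counted for this class the median correction is -3.4 kcal/mol, four in five from -4.2 kcal/mol to -2.4 kcal/mol; this step's correction lies inside that range. Taking 3.4 kcal/mol off the electronic barrier of each of these steps gave the one with zero-point energy to within 1.0 kcal/mol in at least four cases in five: the margin to keep. Here: 91.8 kcal/mol with the median correction, 91.3 kcal/mol by the calculation: 0.5 kcal/mol apart, inside the margin.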